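You ask: when one saddle point is quoted with several different barriers, which number is the barrier of this step?

Let us start with the drawing: `CCC[N:1](C)C.C[CH:4](C)[Cl:7]>>CCC[N+:1](C)(C)[CH:4](C)C.[Cl-:7]`. N1 carries two methyl groups and a propyl group. C4 carries two methyl groups, one hydrogen and Cl7. On the right, N1 bears four carbon groups and a formal positive charge, and the chlorine has left as a chloride anion. The bond N1-C4 forms and the bond C4-Cl7 breaks, so a neutral pair of molecules becomes a cation and an anion.

As drawn, from left to right, this step is a Menshutkin reaction (an amine with an alkyl halide).

A forecaster saw these structures and no numbers. The forecaster reasoned that neutral partners would have to pay for creating an ion pair. It reasoned that a nitrogen with three alkyl groups would approach a carbon with two methyl groups only at a cost. The forecaster judged chloride a moderate leaving group that would raise the barrier further. It expected all of this to add up to a high barrier. The forecaster argued that an isopropyl group on such a nitrogen would tip the reaction energy slightly uphill.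

Before any number, we have to agree on what is being counted: the level is ωB97M-V/def2-TZVP//B3LYP-D3(BJ)/ma-def2-SVP (with p functions on hydrogen) in a conductor-like polarizable continuum model of acetonitrile and the energies are given in electronic energy, unless something else is named; a barrier is counted from the separated molecules; the geometries were optimised in that medium too. For this saddle point the calculation gives a barrier of 16.9 kcal/mol in electronic energy above the separated molecules at ωB97M-V/def2-TZVP//B3LYP-D3(BJ)/ma-def2-SVP (with p functions on hydrogen) in a conductor-like polarizable continuum model of acetonitrile. The blind forecast of 36.0 kcal/mol for the barrier in electronic energy above the separated molecules at ωB97M-V/def2-TZVP//B3LYP-D3(BJ)/ma-def2-SVP (with p functions on hydrogen) in a conductor-like polarizable continuum model of acetonitrile lies 19.1 kcal/mol over the calculated value.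

One saddle point, then, but several ways of counting it. Keep that first value in mind while we walk from one kind of energy to the next. The first stop is a barrier of 17.4 kcal/mol in electronic energy with zero-point energy above the separated molecules at ωB97M-V/def2-TZVP//B3LYP-D3(BJ)/ma-def2-SVP (with p functions on hydrogen) in a conductor-like polarizable continuum model of acetonitrile.

The enthalpy of activation is the heat content of the saddle point minus that of the separated molecules, with vibrational and thermal terms included. Enthalpy brings a barrier of 17.7 kcal/mol in enthalpy above the separated molecules at ωB97M-V/def2-TZVP//B3LYP-D3(BJ)/ma-def2-SVP (with p functions on hydrogen) in a conductor-like polarizable continuum model of acetonitrile. Free energy in its harmonic form comes to a barrier of 28.8 kcal/mol in free energy (harmonic, 1 atm) above the separated molecules at ωB97M-V/def2-TZVP//B3LYP-D3(BJ)/ma-def2-SVP (with p functions on hydrogen) in a conductor-like polarizable continuum model of acetonitrile. Changing the treatment of the low modes gives a barrier of 29.6 kcal/mol in free energy (low modes after Grimme, 1 atm) above the separated molecules at ωB97M-V/def2-TZVP//B3LYP-D3(BJ)/ma-def2-SVP (with p functions on hydrogen) in a conductor-like polarizable continuum model of acetonitrile. The standard state is the next thing to change, and the harmonic treatment then stands at a barrier of 26.9 kcal/mol in free energy (harmonic, 1 M) above the separated molecules at ωB97M-V/def2-TZVP//B3LYP-D3(BJ)/ma-def2-SVP (with p functions on hydrogen) in a conductor-like polarizable continuum model of acetonitrile. The low-mode treatment arrives at a barrier of 27.8 kcal/mol in free energy (low modes after Grimme, 1 M) above the separated molecules at ωB97M-V/def2-TZVP//B3LYP-D3(BJ)/ma-def2-SVP (with p functions on hydrogen) in a conductor-like polarizable continuum model of acetonitrile.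

Now hold the geometries fixed and change the method that supplies the energy. The barrier in electronic energy above the separated molecules in a conductor-like polarizable continuum model of acetonitrile, always with the saddle point and the minima on both sides as optimised at B3LYP-D3(BJ)/ma-def2-SVP (with p functions on hydrogen), comes to 8.0 kcal/mol at B3LYP-D3(BJ)/ma-def2-SVP (with p functions on hydrogen), 17.4 kcal/mol at M06-2X/def2-TZVP, 16.1 kcal/mol at PBE0-D3(BJ)/def2-TZVP, 15.9 kcal/mol at ωB97X-D/def2-TZVP and 16.9 kcal/mol at ωB97M-V/def2-TZVP.

Last comes the surrounding medium, again on unchanged geometries. Going from the gas phase to a conductor-like polarizable continuum model of dichloromethane at B3LYP-D3(BJ)/ma-def2-SVP (with p functions on hydrogen), both on the geometries optimised in a conductor-like polarizable continuum model of acetonitrile, in electronic energy, lowers the barrier, counted from the separated molecules, by 8.8 kcal/mol. For the medium of the geometry, going from the gas phase to a conductor-like polarizable continuum model of acetonitrile at B3LYP-D3(BJ)/ma-def2-SVP (with p functions on hydrogen), both on the geometries optimised in a conductor-like polarizable continuum model of acetonitrile, in electronic energy, lowers the barrier, counted from the separated molecules, by 10.0 kcal/mol. With the third medium, going from the gas phase to a conductor-like polarizable continuum model of water at B3LYP-D3(BJ)/ma-def2-SVP (with p functions on hydrogen), both on the geometries optimised in a conductor-like polarizable continuum model of acetonitrile, in electronic energy, lowers the barrier, counted from the separated molecules, by 10.3 kcal/mol.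

That leaves the question of where the step leads. The path ends at a reaction energy of -20.0 kcal/mol in electronic energy between the minima at the two ends of the path at ωB97M-V/def2-TZVP//B3LYP-D3(BJ)/ma-def2-SVP (with p functions on hydrogen) in a conductor-like polarizable continuum model of acetonitrile. The geometry's own method shows a reaction energy of -24.5 kcal/mol in electronic energy between the minima at the two ends of the path at B3LYP-D3(BJ)/ma-def2-SVP (with p functions on hydrogen) in a conductor-like polarizable continuum model of acetonitrile. The separated species show a reaction energy of -16.4 kcal/mol in electronic energy between the separate, relaxed molecules of the two sides at ωB97M-V/def2-TZVP//B3LYP-D3(BJ)/ma-def2-SVP (with p functions on hydrogen) in a conductor-like polarizable continuum model of acetonitrile. The blind forecast of 3.0 kcal/mol for the reaction energy in electronic energy between the separate, relaxed molecules of the two sides at ωB97M-V/def2-TZVP//B3LYP-D3(BJ)/ma-def2-SVP (with p functions on hydrogen) in a conductor-like polarizable continuum model of acetonitrile lies 19.4 kcal/mol over the calculated value.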